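What sits at the reacting atoms? In `Cc1ccc([CH2:9]/[CH:8]=[CH:6]\[CH:7]=[CH2:2])cc1`, C9 is a methylene carbon joined to a benzene ring, H9 is one of its two hydrogens, and C8 starts the chain. The ring carries a methyl group opposite C9. At the far end of the chain, C2 is the methylene end of a vinyl group.

What must change to reach `Cc1ccc(/[CH:9]=[CH:8]/[CH:6]=[CH:7]\[CH3:2])cc1`? The C9-H9 bond breaks and the H9-C2 bond forms. C9-C8 rises to a double bond, C6-C7 rises to a double bond, C8-C6 drops to a single bond and C7-C2 drops to a single bond.

The step drawn here, read from left to right, is a [1,5]-sigmatropic hydrogen shift.

What could be said before any calculation? The forecaster reasoned that conjugation with the ring weakened the C9-H9 bond. It thought that the ring would stabilise radical or charge character developing at C9, and that this would pull the barrier down. The forecaster argued that the shift would still be demanding, because the hydrogen had to bridge a long distance across a tightly folded chain. For the overall energy, the forecaster judged that the product should gain from its conjugated aryl-diene system and its more substituted, internal double bonds. It expected the remaining cis double bond to cost little by comparison. The forecaster concluded that the step should release energy.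

Before any energy can be trusted, its terms need fixing. The level is ωB97M-V/def2-TZVP//B3LYP-D3(BJ)/def2-SVP in the gas phase and the energies are given in electronic energy, unless something else is named; a barrier is counted from the reactant at its lowest located minimum.

How high is the saddle point? The calculation arrives at a 35.3 kcal/mol barrier in electronic energy above the reactant at its lowest located minimum at ωB97M-V/def2-TZVP//B3LYP-D3(BJ)/def2-SVP in the gas phase. The blind forecast of 32.0 kcal/mol for the barrier in electronic energy above the reactant at its lowest located minimum at ωB97M-V/def2-TZVP//B3LYP-D3(BJ)/def2-SVP in the gas phase came out 3.3 kcal/mol too low.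

And what separates the two ends of the step? Across the whole step the calculation reports a reaction energy in electronic energy between the separate, relaxed molecules of the two sides at ωB97M-V/def2-TZVP//B3LYP-D3(BJ)/def2-SVP in the gas phase that comes to -4.8 kcal/mol. The blind forecast of -8.0 kcal/mol for the reaction energy in electronic energy between the separate, relaxed molecules of the two sides at ωB97M-V/def2-TZVP//B3LYP-D3(BJ)/def2-SVP in the gas phase came out 3.2 kcal/mol too low.

Back to the saddle point: which barrier is actually being quoted? With vibrations counted at their zero point, the computed figure is a 32.5 kcal/mol barrier in electronic energy with zero-point energy above the reactant at its lowest located minimum at ωB97M-V/def2-TZVP//B3LYP-D3(BJ)/def2-SVP in the gas phase. Thermal terms come next, and the enthalpy ladder reaches a 31.8 kcal/mol barrier in enthalpy above the reactant at its lowest located minimum at ωB97M-V/def2-TZVP//B3LYP-D3(BJ)/def2-SVP in the gas phase. Free energy is the next rung, with a 33.4 kcal/mol barrier in free energy (harmonic, 1 atm) above the reactant at its lowest located minimum at ωB97M-V/def2-TZVP//B3LYP-D3(BJ)/def2-SVP in the gas phase. What does the standard state do to that? The molar reference gives a 33.4 kcal/mol barrier in free energy (harmonic, 1 M) above the reactant at its lowest located minimum at ωB97M-V/def2-TZVP//B3LYP-D3(BJ)/def2-SVP in the gas phase.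

The soft vibrations still deserve suspicion. In the treatment after Grimme, each vibration's entropy lies between that of a harmonic oscillator and that of a free rotor, closer to the rotor the softer the vibration, while zero-point energy and enthalpy stay harmonic. Under that treatment the calculation has a 33.1 kcal/mol barrier in free energy (low modes after Grimme, 1 atm) above the reactant at its lowest located minimum at ωB97M-V/def2-TZVP//B3LYP-D3(BJ)/def2-SVP in the gas phase. The last rung, on the molar reference, is a 33.1 kcal/mol barrier in free energy (low modes after Grimme, 1 M) above the reactant at its lowest located minimum at ωB97M-V/def2-TZVP//B3LYP-D3(BJ)/def2-SVP in the gas phase.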